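`C/[N+:5]([O-:8])=[CH:9]/c1cccs1.FC(F)[C:6]#[CH:7]`

Question: what happens, bond by bond, when the nitrone and the alkyne drawn below react, and how high is the barrier on the way?

Answer: The bonds change in a ring of five atoms: C9, N5 and O8 come from one reactant, C6 and C7 from the other. The whole reaction, with these labels on the atoms, is `C/[N+:5]([O-:8])=[CH:9]/c1cccs1.FC(F)[C:6]#[CH:7]>>C[N:5]1[O:8][C:6](C(F)F)=[CH:7][C@H:9]1c1cccs1`. The step drawn here, read from left to right, is a 1,3-dipolar cycloaddition of a nitrone to an alkyne.

In the nitrone `C/[N+:5]([O-:8])=[CH:9]/c1cccs1`, N5 carries a methyl group and a formal positive charge. O8 is bonded to N5 alone and carries a formal negative charge. C9 is joined to N5 by a double bond and bears one hydrogen and a thiophene ring, attached through the ring carbon next to sulfur. In the alkyne `FC(F)[C:6]#[CH:7]`, C6 and C7 share the triple bond; C7 is the terminal carbon with one hydrogen, and C6 bears the difluoromethyl group.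

In the product `C[N:5]1[O:8][C:6](C(F)F)=[CH:7][C@H:9]1c1cccs1` the same five atoms make up a closed ring: N5 is bonded to O8 and C9, O8 to C6, C6 to C7, and C7 to C9. Two bonds form, C9-C7 and O8-C6. The oxygen is joined to the carbon with the difluoromethyl group, and C9 to the terminal carbon. C9-N5 drops to a single bond. C7-C6 is triple on the left of the arrow and double on the right. N5 and O8 carry no formal charge in the product. The methyl group stays on N5, the difluoromethyl group on C6 and the thiophene ring on C9.

Along the path, here the level is B3LYP-D3(BJ)/def2-SVP in the gas phase, energies are told in electronic energy and a barrier is measured from the complex of the two partners, save where something else is named. The bond orders are of Wiberg's kind, in the IAO basis and the charges are IAO charges.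

The distances to watch are those of the two new bonds, C9-C7 and O8-C6. 3% of the way along the stretch of the path in which the bonds change, the electronic energy at B3LYP-D3(BJ)/def2-SVP in the gas phase lies 9.3 kcal/mol above the complex of the two partners; C9-C7 measures 2.67 Å (bond order 0.05), O8-C6 measures 2.45 Å (0.06).

Where does the transition state lie? The transition state comes at 44% of the stretch of the path in which the bonds change. The two forming bonds have made 34% of their change in bond order at the transition state, on average: by that measure (under 40% early, over 60% late) it is early; where it lies on the way, in per cent of the stretch, is another measure.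

How high is it? The calculation arrives at a barrier of 20.0 kcal/mol above the complex of the two partners, in electronic energy at B3LYP-D3(BJ)/def2-SVP in the gas phase. Beside it stands a barrier of 20.5 kcal/mol above the complex of the two partners, in electronic energy at ωB97M-V/def2-TZVP//B3LYP-D3(BJ)/def2-SVP in the gas phase. The path has a single stage.

C9-C7 and O8-C6 are once more the bonds to look at. 96% of the way along the stretch of the path in which the bonds change, the electronic energy at B3LYP-D3(BJ)/def2-SVP in the gas phase lies 19.3 kcal/mol below the complex of the two partners; C9-C7 measures 1.58 Å (bond order 0.94), O8-C6 measures 1.44 Å (0.97). At 96% of that stretch the path is not yet at its end: the energy there lies 13.9 kcal/mol above the minimum at the product end of the path. The calculation gives a reaction energy that comes to -33.2 kcal/mol between the minima at the two ends of the path, in electronic energy at B3LYP-D3(BJ)/def2-SVP in the gas phase.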